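On the left of `CS[C:6]([O:5][C@@H:4](CCOC(C)=O)[CH2:2]C)=[S:1]>>CC(=O)OCC/[CH:4]=[CH:2]\C.CS[C:6](=[O:5])[SH:1]`, C4 carries one hydrogen, the oxygen O5 and a two-carbon chain that ends in an acetate ester, and its neighbour C2 is a methylene carbon with a methyl group and the hydrogen H2. O5 links C4 to C6, and C6 carries a methylthio group and a double bond to the sulfur S1. The step drawn here, read from left to right, is a Chugaev elimination. One starting molecule, `C[CH2:2][C@H:4](CCOC(C)=O)[O:5][C:6](=[S:1])SC`, with a stereocentre at C4, gives two product molecules. The first is the alkene `C/[CH:2]=[CH:4]\CCOC(C)=O`, a five-carbon chain with a cis double bond between C2 and C4, where C2 bears the methyl group and C4 bears the chain with the acetate ester. The second is `CS[C:6](=[O:5])[SH:1]`, in which C6 holds O5 by a double bond and also carries the methylthio group and S1, now a thiol sulfur bearing the former H2. The new bond is H2-S1, and H2 passes from C2 to S1. H2-C2 breaks. C4-O5 breaks. C2-C4 rises to a double bond. O5-C6 rises to a double bond. C6-S1 drops to a single bond. Each reaction energy is taken between the separate, relaxed molecules of the two sides; both levels are run on one set of geometries, from B3LYP-D3(BJ)/def2-SVP; electronic energies in the gas phase are used throughout. For this step the calculation gives a reaction energy of 16.4 kcal/mol at B3LYP-D3(BJ)/def2-SVP and of 10.9 kcal/mol at B3LYP-D3(BJ)/def2-TZVP, a shift of -5.5 kcal/mol. Over 224 counted steps of this class, shifts run from -7.4 kcal/mol to -5.0 kcal/mol in eight cases of ten, with a median of -6.0 kcal/mol; this step, one of those counted, lies inside that span. For a further step in this class, take 6.0 kcal/mol off the value at B3LYP-D3(BJ)/def2-SVP, and the result estimates that step's reaction energy at B3LYP-D3(BJ)/def2-TZVP, give or take 1.4 kcal/mol, that span's farthest reach from its median; such a margin covers the move from one level to the other and says nothing of the error left at the second. Worked on this step, 16.4 kcal/mol less 6.0 kcal/mol makes 10.4 kcal/mol, where B3LYP-D3(BJ)/def2-TZVP gives 10.9 kcal/mol, 0.5 kcal/mol away, inside the margin; taken over unchanged, the value at B3LYP-D3(BJ)/def2-SVP would lie 5.5 kcal/mol from the one at B3LYP-D3(BJ)/def2-TZVP.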